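Take the drawing alone, and trust nothing beyond it: `O(c1cc(cc(C(Oc2cc3c(cc2)C[C@H](O)C(C)(O3)C)=O)[c:7]1)O)C[CH:8]=[CH2:4]>>Oc1cc2OC[C@@H:8]([c:7]2c(c1)C(=O)Oc1cc2OC(C)([C@H](Cc2cc1)O)C)[CH2:4]`. On the left, C7 is a ring carbon with an open valence and no hydrogen. One of its ring neighbours bears the ester group, and the other bears the oxygen of the allyl ether. C8 is the inner carbon of the allyl double bond, joined to the methylene group on that oxygen, and C4 is the terminal methylene carbon. On the right, C8 is bonded to C7 and carries C4, which now has the open valence. What must change? One bond forms, C8-C7, and no bond breaks. C4-C8 becomes single. In kind, the step is a closure of a five-membered ring by an aryl radical onto an allyl group.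

The drawing holds no distance and no energy, so each has to be asked for. How far apart are the two carbons at the transition state? The calculation locates C8-C7 at 2.34 Å in the transition structure, beside C8-C7 measuring 1.52 Å at the product end. And what of the double bond, which has to give up its second bond? The optimised structures have C4-C8 of length 1.32 Å at the path's reactant end, then C4-C8 at 1.34 Å in the transition structure, and C4-C8 at 1.48 Å at the product end of the path.

Only now can the energy be asked about, and its terms need stating: barriers start from the starting minimum, in gas-phase free energy (low modes treated after Grimme, 298 K, 1 atm). The source of the energies and geometries is OrbMol v2 (a neural network potential). How high is the climb to that transition state? The computed answer is a 2.0 kcal/mol barrier. And where does the step finish? The balance of the step is a -33.5 kcal/mol reaction energy, between the path's two minima. The path was traced from one initial conformer. The potential approximates ωB97M-V/def2-TZVPD.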